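What does the drawing show, before anyone's opinion enters? The reaction as drawn is `C[n:8]1[n:5][c:3](C2CC2)[o:9][c:7]1=O>>C[N-:8][N+:5]#[C:3]C1CC1.O=[C:7]=[O:9]`. The reactant holds a five-membered ring. A cyclopropyl group sits on C3 and a methyl group sits on N8. C3 is bonded to N5 and O9 within the ring, C7 is bonded to N8 and O9, and C7 also bears a doubly bonded oxygen. On the right of the arrow, C7 and O9 have left as carbon dioxide, while C3, N5 and N8 stay in one chain that keeps both groups. C3-O9 and N8-C7 are the two bonds that break.

As drawn, from left to right, this step is a loss of carbon dioxide from a 1,3,4-oxadiazol-2(3H)-one to a nitrile imine.

From the structures alone, one would expect the following. The forecaster reasoned that a stable ring had to yield a high-energy dipole, and it guessed a figure for the barrier from that cost. The forecaster expected C3-O9 to go first. Loosening that bond should let C3-N5 gain triple-bond character cheaply. N8-C7 was thought to be an amide-type bond stiffened by the lone pair of N8. That bond should let go only once the carbon dioxide fragment had nearly linearized. The forecaster argued that the cyclopropyl group on C3 and the methyl group on N8 would favour a single barrier with no discrete intermediate. Because the dipole is high in energy, the transition state should be late.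

A sceptic asks for definitions next. Before any bond is judged, the terms need fixing: by bond order is meant the Wiberg bond order in the IAO basis, by charge the IAO charge. The same care goes for energies: barriers are counted from the minimum at the reactant end of the path; unless something else is named they are given in electronic energy, in the gas phase, at B3LYP-D3(BJ)/def2-SVP.

How do C3-O9 and N8-C7 stand on the way up?
26% into the stretch of the path in which the bonds change, the electronic energy at B3LYP-D3(BJ)/def2-SVP in the gas phase stands at 42.9 kcal/mol above the minimum at the reactant end of the path; C3-O9 is 2.00 Å long (bond order 0.50), N8-C7 is 1.47 Å long (0.92).

Do C3-O9 and N8-C7 go together, or one after the other?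
The blind forecast that C3-O9 would change before N8-C7 along the path holds: along the path C3-O9 changes before N8-C7. In the calculation, C3-O9 is half changed at 24% of the stretch of the path in which the bonds change, and N8-C7 is half changed at 57% of that stretch.

How many stages does the change take?
The blind forecast that the path would run in one stage holds: along the path the bonds change in one stage.

Where does the transition state lie?
The transition state lies at 52% of the stretch of the path in which the bonds change.

Which of the two breaking bonds has moved further at that point?
At the transition state, N8-C7 is less advanced than C3-O9. The blind forecast that the transition state would be late holds: the two breaking bonds have made 68% of their change in bond order at the transition state, on average: by that measure (under 40% early, over 60% late) it is late; where it lies on the way, in per cent of the stretch, is another measure.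

How high is that saddle point?
The calculation gives a barrier in electronic energy above the minimum at the reactant end of the path at ωB97M-V/def2-TZVP//B3LYP-D3(BJ)/def2-SVP in the gas phase that comes to 57.3 kcal/mol. Beside it stands a barrier in electronic energy above the minimum at the reactant end of the path at B3LYP-D3(BJ)/def2-SVP in the gas phase that comes to 52.3 kcal/mol. The blind forecast of 37.0 kcal/mol for the barrier in electronic energy above the minimum at the reactant end of the path at B3LYP-D3(BJ)/def2-SVP in the gas phase was 15.3 kcal/mol too low.

What remains of N8-C7 beyond the saddle point?
75% into the stretch of the path in which the bonds change, the electronic energy at B3LYP-D3(BJ)/def2-SVP in the gas phase stands at 50.7 kcal/mol above the minimum at the reactant end of the path; C3-O9 is 2.84 Å long (bond order 0.03), N8-C7 is 1.87 Å long (0.39). At 75% of that stretch the path is not yet at its end: the energy there lies 7.9 kcal/mol above the minimum at the product end of the path. The step carries a reaction energy of 42.8 kcal/mol in electronic energy between the minima at the two ends of the path at B3LYP-D3(BJ)/def2-SVP in the gas phase.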